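What bonds change in the step `C#[C:2][C:6](C)(N)[CH2:9][C:7](=O)O>>C[C:6](N)=[CH2:9].C#[C:2][C:7](=O)O`, and how high is its barrier? The bonds change in a ring of four atoms at the saddle point: C2, C6, C9 and C7. The steps of one class all share one pattern of changing bonds between the same elements; in this step a carbon-carbon bond forms, two carbon-carbon bonds break and a carbon-carbon single bond becomes a double bond; the members are steps that start from one molecule, taken from two public data sets and computed anew. Of a structure only the changing bonds, and which of them have an atom in common, decide on membership; 10 non-hydrogen atoms is the largest member's size. The reactant is an open-chain carboxylic acid with C6 as its branching point. C6 bears four groups: a methyl group, an amino group, the ethynyl group, attached through its inner carbon C2, and the methylene carbon C9. C9 carries two hydrogens and links C6 to C7. C7 is the carbon of the carboxylic acid group, with one doubly bonded oxygen and one hydroxyl group. C2 is triply bonded to the terminal alkyne carbon, which carries one hydrogen. Between reactant and products, C6-C2 breaks and C9-C7 breaks: C6 parts from the ethynyl group, C9 from the carboxylic acid group. C7-C2 forms, a new bond that places the carboxylic acid group directly on the alkyne, in propiolic acid. C6-C9 rises to a double bond, and the other product is an alkene: C9 is now a methylene end, and C6 bears the methyl and amino groups at the substituted end. The two barriers told here count from the minimum at the reactant end of the path; in this class one molecule passes through the saddle point; all at B3LYP-D3(BJ)/def2-SVP in the gas phase, the geometries and harmonic frequencies too. The energy that vibrations keep at absolute zero, the zero-point energy, differs between starting point and saddle point: that difference is added to the electronic barrier. This step has an electronic barrier of 66.9 kcal/mol; with zero-point energy it stands at 64.3 kcal/mol: a correction of -2.6 kcal/mol. Over 406 counted steps of the class: a median correction of -2.8 kcal/mol, -3.8 kcal/mol to -2.0 kcal/mol for four in five; this step's correction lies inside that range. With 2.8 kcal/mol taken off, the electronic barrier met the barrier with zero-point energy within 1.0 kcal/mol in at least four of five counted steps; the same serves for a further step of the class. On this step the rule predicts 64.1 kcal/mol, the calculation finds 64.3 kcal/mol, 0.2 kcal/mol away, inside the margin.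

How often such an estimate holds was counted on some computed cases of the class; for further cases it may hold less often.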